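The bonds to be made and broken are read from the labelled drawing `C/[N:7]=[N+:2](\C)[N-:3]c1ccccc1.FC(F)[C:8]#[CH:6]>>C[N:7]1[N:2](C)[N:3](c2ccccc2)[CH:6]=[C:8]1C(F)F`. The step drawn here, read from left to right, is a 1,3-dipolar cycloaddition of an azimine to an alkyne. Two bonds have to be made, N7-C8 and N3-C6, and the drawing shows no connection between two atoms that is cut outright. On the left stand two separate molecules. The azimine `C/[N:7]=[N+:2](\C)[N-:3]c1ccccc1` is an open chain of three nitrogens: N7 carries a methyl group and is double-bonded to N2; N2 carries the second methyl group and the formal positive charge; N3 carries the formal negative charge and a phenyl group. The alkyne `[CH:6]#[C:8]C(F)F` has its triple bond between C8 and C6; C6 is the terminal carbon and bears one hydrogen, and C8 bears a difluoromethyl group, whose carbon holds two fluorines and one hydrogen. On the right stands one molecule, `C[N:7]1[C:8](C(F)F)=[CH:6][N:3](c2ccccc2)[N:2]1C`, with a ring of five atoms in the order N7, N2, N3, C6, C8. N7-C8 joins one end of the azimine chain to the substituted alkyne carbon, and N3-C6 joins the other end to the terminal one. N7-N2 drops to a single bond. C8-C6 drops from a triple to a double bond, the one double bond of the ring. Each of the three ring nitrogens has three single bonds and no formal charge. Each reaction energy is taken between the separate, relaxed molecules of the two sides; electronic energies in the gas phase are used throughout; the two levels differ in how the energy is computed, not in the structures: the geometries are those of B3LYP-D3(BJ)/def2-SVP. At B3LYP-D3(BJ)/def2-SVP this step's reaction energy is -72.5 kcal/mol; at B3LYP-D3(BJ)/def2-TZVP it is -61.6 kcal/mol; that is a shift of +10.9 kcal/mol. Among the 413 steps counted for this class, the median shift is +9.5 kcal/mol, with eight of ten between +7.8 kcal/mol and +11.4 kcal/mol; this step, one of those counted, lies inside that span. On a further step of the class, the reaction energy at B3LYP-D3(BJ)/def2-TZVP is estimated as the one at B3LYP-D3(BJ)/def2-SVP plus 9.5 kcal/mol, allowing 1.9 kcal/mol, as far as that span reaches from the median; it is the shift's spread that the margin measures: how near either level comes to the true value is another matter. For this step the rule yields -72.5 kcal/mol plus 9.5 kcal/mol, that is -63.0 kcal/mol, where B3LYP-D3(BJ)/def2-TZVP gives -61.6 kcal/mol, 1.4 kcal/mol away, inside the margin.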